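`C[C:3](=[CH2:4])[CH-:8][N+:6](c1c(F)c(F)c(F)c(F)c1F)=[CH2:5]`

One position varies in this series: the group on N6. Five groups are tried there: pentafluorophenyl, 4-methylphenyl, 4-methoxyphenyl, 4-nitrophenyl and 4-bromophenyl. What happens to the ring closure when this one group is exchanged, and which other quantity changes from member to member along with the barrier?

Which bonds change in every member? The pentafluorophenyl member shows the drawn change: `C[C:3](=[CH2:4])[CH-:8][N+:6](c1c(F)c(F)c(F)c(F)c1F)=[CH2:5]>>C[C:3]1=[CH:8][N:6](c2c(F)c(F)c(F)c(F)c2F)[CH2:5][CH2:4]1`. One bond forms, C5-C4, between the methylene end on N6 and the methylene end on C3. As drawn, N6-C5 drops to a single bond, C3-C4 drops to a single bond, and C8-C3 rises to a double bond. The chain C5, N6, C8, C3, C4 closes on itself, and the formal charges on N6 and C8 are gone. The product `CC1=CN(c2c(F)c(F)c(F)c(F)c2F)CC1` holds a five-membered ring.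

Where does the varied group stand relative to these atoms? In all five members it is an aryl ring bonded to N6, and N6 is joined directly to C5, one end of the new bond. The members fall into two groups as drawn. In `[CH2:4]=[C:3](C)[CH-:8][N+:6](=[CH2:5])c1ccc(C)cc1`, a methyl group sits on the ring carbon opposite the one bonded to N6. The 4-methoxyphenyl, 4-nitrophenyl and 4-bromophenyl members carry their single group at that same place. In `[CH2:4]=[C:3](C)[CH-:8][N+:6](=[CH2:5])c1c(F)c(F)c(F)c(F)c1F`, fluorine occupies all five remaining ring carbons, two of them beside the carbon bonded to N6.

How high is the barrier to ring closure in each member? Barriers are counted from the reactant at its lowest located minimum; unless something else is named they are given in electronic energy, in the gas phase, at ωB97M-V/def2-TZVP//B3LYP-D3(BJ)/def2-SVP. For these five, in rising order of the barrier in electronic energy above the reactant at its lowest located minimum at ωB97M-V/def2-TZVP//B3LYP-D3(BJ)/def2-SVP in the gas phase: the 4-nitrophenyl member, 7.7 kcal/mol, and the 4-bromophenyl member, 8.1 kcal/mol, and the pentafluorophenyl member, 8.2 kcal/mol, and the 4-methoxyphenyl member, 8.4 kcal/mol, and the 4-methylphenyl member, 8.4 kcal/mol, about the same. The five values span a range of 0.7 kcal/mol between the lowest and the highest value of the barrier in electronic energy above the reactant at its lowest located minimum at ωB97M-V/def2-TZVP//B3LYP-D3(BJ)/def2-SVP in the gas phase in the series.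

Does the energy of the whole step change from member to member? Each member goes from the chain with its formal charges to the neutral ring. Here, in rising order of the reaction energy in electronic energy between the separate, relaxed molecules of the two sides at ωB97M-V/def2-TZVP//B3LYP-D3(BJ)/def2-SVP in the gas phase: the 4-nitrophenyl member, -54.0 kcal/mol; the pentafluorophenyl member, -51.8 kcal/mol; the 4-bromophenyl member, -50.1 kcal/mol; the 4-methylphenyl member, -48.3 kcal/mol; the 4-methoxyphenyl member, -47.0 kcal/mol.

How far has the ring closure come at the transition state? The bond orders are of Wiberg's kind, in the IAO basis, at B3LYP-D3(BJ)/def2-SVP. The transition state is early in all five members.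

What distance still separates the two carbons of the new bond at that point? The saddle points show C5-C4 measuring 2.55 Å at the transition state of the 4-nitrophenyl member, C5-C4 measuring 2.55 Å at the transition state of the pentafluorophenyl member and C5-C4 measuring 2.52 Å at the transition state of the 4-bromophenyl member. The remaining two saddle points have C5-C4 measuring 2.51 Å at the transition state of the 4-methylphenyl member and C5-C4 measuring 2.50 Å at the transition state of the 4-methoxyphenyl member.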